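`C[C:4](=[O:5])[O:3][CH2:6][CH2:2]C(F)(F)F`

Let's begin with what stays the same in both reactions. Each starts from an ester of the same acid, and in each the ester splits into `C[C:4](=[O:3])[OH:5]` and an alkene. Trace the atoms with me. Hydrogen H2 sits on C2. The carbonyl oxygen O5 takes it up, so H2-O5 forms and H2-C2 breaks. Also, C6-O3 breaks, C4-O5 drops to a single bond, and C2-C6 and C4-O3 each rise to a double bond. At the transition state the reacting atoms form a ring of six atoms: count them off as C2, H2, O5, C4, O3 and C6.

So what is different? One group, and it sits right on a reacting atom. In `C[C:4](=[O:5])[O:3][CH2:6][CH2:2]C(F)(F)F`, the 3,3,3-trifluoropropyl member, C2 carries a trifluoromethyl group. In `C[C:4](=[O:5])[O:3][CH2:6][CH2:2]CCl`, the 3-chloropropyl member, C2 carries a chloromethyl group at that same spot. C2 is the atom from which H2 departs, and C6 is its direct neighbour. You have three questions now. What happens to the barrier? Which bonds differ at the transition state? And where does the step end?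

Take the barrier. What follows is electronic energy at ωB97M-V/def2-TZVP on geometries from B3LYP-D3(BJ)/def2-SVP in the gas phase wherever nothing else is named, with each barrier counted from the reactant at its lowest located minimum. In the calculation, from the 3-chloropropyl member to the 3,3,3-trifluoropropyl member the barrier in electronic energy above the reactant at its lowest located minimum at ωB97M-V/def2-TZVP//B3LYP-D3(BJ)/def2-SVP in the gas phase goes down by 2.8 kcal/mol, from 52.2 kcal/mol to 49.4 kcal/mol.

Now put the two transition states next to each other. By bond order is meant the Wiberg bond order in the IAO basis, at B3LYP-D3(BJ)/def2-SVP. The group stands on C2. Start with H2-C2, the bond on that very atom: how long is it? H2-C2 at the transition state of the 3,3,3-trifluoropropyl member, 1.45 Å, is longer than that bond at the transition state of the 3-chloropropyl member, 1.39 Å. Turn to H2-O5, the bond that forms on the other side of the hydrogen. H2-O5 at the transition state of the 3,3,3-trifluoropropyl member, 1.18 Å, is shorter than that bond at the transition state of the 3-chloropropyl member, 1.23 Å. Take their bond orders as well: the two members are about the same in the share of its change in bond order that H2-O5 has made and the share of its change in bond order that H2-C2 has made, all at the transition state.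

Then comes C6, the neighbour of C2, and the bond C6-O3 that breaks there. C6-O3 at the transition state of the 3,3,3-trifluoropropyl member, 1.84 Å, is shorter than that bond at the transition state of the 3-chloropropyl member, 1.93 Å. How far has that bond come in bond order? The share of its change in bond order that C6-O3 has made at the transition state of the 3,3,3-trifluoropropyl member, 48%, is smaller than that at the transition state of the 3-chloropropyl member, 54%.

Inside each member, how do the bonds stand against one another? At the transition state of the 3-chloropropyl member, H2-C2 and C6-O3 are about equally far along, and at the transition state of the 3-chloropropyl member, C6-O3 and H2-O5 are about equally far along. Turning to the other member, at the transition state of the 3,3,3-trifluoropropyl member, H2-C2 and H2-O5 are about equally far along. And the position along the path? The transition state is central in both members.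

Where does the step end? The reaction energy in electronic energy between the separate, relaxed molecules of the two sides at ωB97M-V/def2-TZVP//B3LYP-D3(BJ)/def2-SVP in the gas phase for the 3-chloropropyl member, 18.9 kcal/mol, is lower than that for the 3,3,3-trifluoropropyl member, 20.1 kcal/mol.

Does the barrier go along with the C6-O3 distance at the transition state?

In this pair the lower barrier in electronic energy above the reactant at its lowest located minimum at ωB97M-V/def2-TZVP//B3LYP-D3(BJ)/def2-SVP in the gas phase goes with the shorter C6-O3 distance at the transition state.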